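`CCC(CC)[S@@H+:4][SiH2-:7]`

One swap only: the carbon bonded to S4 carries two ethyl groups in one member and two 4-chlorophenyl groups in the other, and nothing else in the molecule differs. Ethyl member: `CCC(CC)[S@@H+:4][SiH2-:7]>>CCC(CC)[S:4][SiH3:7]`. 4-chlorophenyl member: `Clc1ccc(C(c2ccc(Cl)cc2)[S@H+:4][SiH2-:7])cc1>>Clc1ccc(C(c2ccc(Cl)cc2)[S:4][SiH3:7])cc1`. In both, H4 leaves S4 and ends up on Si7: Si7-H4 forms and S4-H4 breaks in the same step. The reactant has a formal plus on S4 and a formal minus on Si7, right next to each other, and the product as drawn has neither charge. Now where the swap sits. That carbon keeps all its bonds through the step. It is bonded to S4, and S4 lies between it and Si7.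

Open questions for myself. Does the swap touch the barrier at all, and by how much? What happens to the two reacting bonds at the saddle point? Where does each step end?

Barrier first. What follows is electronic energy at ωB97M-V/def2-TZVP on geometries from B3LYP-D3(BJ)/def2-SVP in the gas phase, with each barrier counted from the reactant at its lowest located minimum, wherever nothing else is named. Across the pair, going from the ethyl member to the 4-chlorophenyl member lowers the barrier in electronic energy above the reactant at its lowest located minimum at ωB97M-V/def2-TZVP//B3LYP-D3(BJ)/def2-SVP in the gas phase by 2.1 kcal/mol, from 20.0 kcal/mol to 17.9 kcal/mol.

Now the saddle points, member by member. By bond order is meant the Wiberg bond order in the IAO basis, at B3LYP-D3(BJ)/def2-SVP. S4 is the atom next to the swap. The bond to take up now is S4-H4, then Si7-H4. How long is each at the saddle point, and what share of its change in bond order has each made? The two members are about the same in the Si7-H4 distance, the S4-H4 distance, the share of its change in bond order that Si7-H4 has made and the share of its change in bond order that S4-H4 has made, all at the transition state. Within one member, does either bond stand in front of the other? At the transition state of the ethyl member, Si7-H4 and S4-H4 are about equally far along. At the transition state of the 4-chlorophenyl member, Si7-H4 and S4-H4 are about equally far along. And the position of the saddle point along the path? The transition state is central in both members.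

Now the far end of the step. Each product has the former H4 on Si7 and no formal charge on S4 or Si7. The reaction energy in electronic energy between the reactant and the product, each at its lowest located minimum at ωB97M-V/def2-TZVP//B3LYP-D3(BJ)/def2-SVP in the gas phase for the 4-chlorophenyl member, -46.8 kcal/mol, is lower than that for the ethyl member, -43.5 kcal/mol.

Back to the barriers for one more reading: the barrier in electronic energy above the reactant at its lowest located minimum at B3LYP-D3(BJ)/def2-SVP in the gas phase for the 4-chlorophenyl member, 14.8 kcal/mol, is lower than that for the ethyl member, 16.3 kcal/mol.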